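Let us start with what is drawn. In `Br[C:4](=[CH2:6])[CH:5]=[O:1]` the bromine sits on C4, which carries the methylene end C6 on one side and the aldehyde carbon C5 with O1 on the other. In `C1CO[CH:3]=[CH:9]C1` the ring oxygen is bonded to C3, and C3 is double-bonded to C9 inside a six-membered ring. The product is `Br[C:4]1=[CH:5][O:1][C@@H:3]2OCCC[C@@H:9]2[CH2:6]1`. To get there, C6-C9 forms and O1-C3 forms. The reacting atoms make a ring of six, and the transition state we have is the exo one.

What would one expect before any number? The forecaster reasoned that the bromine and the aldehyde should leave the four-atom partner poor in electrons. It reasoned that the ring oxygen on C3 should make C9 nucleophilic. The forecaster expected this polarization to keep the barrier in the middle of the range for cycloadditions of this kind. For the reaction energy, the forecaster argued that trading two pi bonds for two sigma bonds should release energy. It thought that giving up the carbonyl pi bond and fusing the two rings would take some of that release back.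

Now we need a convention for the energies: what follows is electronic energy at ωB97M-V/def2-TZVP on geometries from B3LYP-D3(BJ)/def2-SVP in the gas phase wherever nothing else is named, with each barrier counted from the separated molecules. For the climb to the saddle point the calculation gives a 20.4 kcal/mol barrier in electronic energy above the separated molecules at ωB97M-V/def2-TZVP//B3LYP-D3(BJ)/def2-SVP in the gas phase. On that quantity, the blind forecast of 17.0 kcal/mol for the barrier in electronic energy above the separated molecules at ωB97M-V/def2-TZVP//B3LYP-D3(BJ)/def2-SVP in the gas phase came out 3.4 kcal/mol too low. For the whole step the calculation gives a reaction energy of -35.0 kcal/mol in electronic energy between the separate, relaxed molecules of the two sides at ωB97M-V/def2-TZVP//B3LYP-D3(BJ)/def2-SVP in the gas phase. On that one, the blind forecast of -24.0 kcal/mol for the reaction energy in electronic energy between the separate, relaxed molecules of the two sides at ωB97M-V/def2-TZVP//B3LYP-D3(BJ)/def2-SVP in the gas phase came out 11.0 kcal/mol too high.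

How does the number for the climb depend on who is asked? We keep the saddle point as it is, and the calculation says that the same saddle point gives a barrier in electronic energy above the separated molecules in the gas phase of 13.5 kcal/mol at B3LYP-D3(BJ)/def2-SVP, 16.9 kcal/mol at B3LYP-D3(BJ)/def2-TZVP, 16.9 kcal/mol at M06-2X/6-31G(d), 20.4 kcal/mol at M06-2X/def2-TZVP and 20.4 kcal/mol at ωB97M-V/def2-TZVP. We can also take these one at a time. Going from B3LYP-D3(BJ)/def2-SVP to B3LYP-D3(BJ)/def2-TZVP//B3LYP-D3(BJ)/def2-SVP, in electronic energy in the gas phase, raises the barrier by 3.4 kcal/mol. Next on the board, going from B3LYP-D3(BJ)/def2-SVP to M06-2X/6-31G(d)//B3LYP-D3(BJ)/def2-SVP, in electronic energy in the gas phase, raises the barrier by 3.4 kcal/mol. And then, going from B3LYP-D3(BJ)/def2-SVP to M06-2X/def2-TZVP//B3LYP-D3(BJ)/def2-SVP, in electronic energy in the gas phase, raises the barrier by 6.9 kcal/mol.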